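We begin with the bonds that form and break, and we put the whole step on the board: `CN1C[C@H]2CCCN(C(=O)c3ccc[c:4]([Br:3])c3)[C@H]2C1.[Cu:1]<-1([N:2]2CCCC2=O)<-[n]2c(-c3cccc[n]13)cccc2>>[Cu:1]<-1(<-[n]2c(cccc2)-c2cccc[n]12)([c:4]1cc(ccc1)C(N1[C@@H]2[C@H](CCC1)CN(C)C2)=O)([Br:3])[N:2]1C(=O)CCC1`. In the drawing Cu1-C4 and Cu1-Br3 form while C4-Br3 breaks. What happens here is an oxidative addition of an aryl halide to a neutral copper complex. Arrows in the drawing mark ligands that give both electrons of the bond. The neural network potential OrbMol v2 yielded geometries and energies. The ligands of Cu1 at the start include bipyridine and a deprotonated pyrrolidinone. Let us read the drawing atom by atom. N2 sits in a five-membered lactam ring, bonded to the carbonyl carbon of that ring, and the bipyridine holds Cu1 through both of its ring nitrogens. On the other partner, C4 carries Br3 on a benzene ring, and a carbonyl group sits meta to C4. That carbonyl leads to an amide nitrogen in a six-membered ring, fused to a five-membered ring with a methyl group on its nitrogen. At the start the two molecules form one complex, and the aryl halide is not yet bound to Cu1 at the start, and its approach is part of the climb. Only this one step of the cycle was calculated. The complex was taken as a singlet throughout.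

The forecaster saw the structures, the type of step, the method and a remark on the start, but no number. The forecaster began at the metal, an electron-rich copper centre fed by the neutral bipyridine and by the anionic nitrogen N2, the stronger donor of the two. That density helped Cu1 donate into the antibonding orbital of C4-Br3, yet the forecaster judged the step costly, for copper gave up its electrons reluctantly and an aryl bromide made a harder substrate than an iodide. The meta amide carbonyl seemed a mild acceptor that trimmed the barrier a little without hindering C4. The forecaster treated the bicyclic diamine as a remote spectator, whose dispersion contacts in the starting minimum lifted the barrier counted from there a little. A concerted path separated little charge, the forecaster reasoned, and nothing around the complex penalised it. The crowded copper product, with aryl, bromide, amidate and bipyridine, seemed only partly to repay the broken bond and the promotion of the metal, which pointed to an uphill step. Finally the forecaster placed the saddle fairly late, with Cu1-C4 almost formed and C4-Br3 stretched.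

Now we turn to the calculation. OrbMol v2 aims to copy ωB97M-V/def2-TZVPD; a small network taught at this level on like steps corrected the electronic energies. The electronic energies hold no zero-point energy. How high is the climb? Gas-phase electronic energy is meant, measured from the starting form. The path runs through a saddle point 30.9 kcal/mol above the start. The barrier counts from one arrangement and conformer of the partners, and a lower one is not ruled out. On the barrier the forecaster offered 28.0 kcal/mol, which is 2.9 kcal/mol too low. And how far uphill does the step end? Counted from the start, the final form is 23.6 kcal/mol higher, and we read off an activation barrier of 7.3 kcal/mol for the way back. The guess of 8.0 kcal/mol for end minus start came out 15.6 kcal/mol too low. Where do the atoms sit along the path? We take the reacting atoms one by one. C4-Br3 goes from 1.90 Å in the reactant form to 2.26 Å in the transition state and to 2.94 Å in the product form. For C4-Br3 in the transition structure the guess came to 2.12 Å, 0.14 Å too short. Cu1-C4 is 2.02 Å at the saddle and 1.89 Å in the product form. The guess of 1.97 Å for Cu1-C4 in the transition structure ended up 0.05 Å too short. At the transition state Cu1-Br3 is 2.37 Å, in the product form 2.31 Å, and the angle C4-Cu1-Br3 moves from 61° at the saddle point to 88° in the product form. The angle N2-Cu1-C4 is 95° at the transition state and 84° in the product form, and Cu1-N2 runs from 1.96 Å at the saddle to 1.88 Å in the product form. Copper holds one nitrogen of the chelating ligand only loosely at the end of this step.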